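`[CH:7]#[N+:2][NH-:4].C[C:6]#[C:9]C#N`

The ring in which the bonds change has five atoms at the saddle point: C7, N2 and N4 from one molecule, C6 and C9 from the other. The reaction as drawn is `[CH:7]#[N+:2][NH-:4].C[C:6]#[C:9]C#N>>C[c:6]1[nH:4][n:2][cH:7][c:9]1C#N`. As drawn, from left to right, this step is a 1,3-dipolar cycloaddition of a nitrile imine to an alkyne.

What are the two molecules? The nitrile imine `[CH:7]#[N+:2][NH-:4]` is a chain of three heavy atoms, C7, N2 and N4. C7 is tied to N2 by a triple bond and carries one hydrogen. N2 stands in the middle of the chain with a formal positive charge and is joined by a single bond to N4, which carries one hydrogen and the formal negative charge. No other group sits on this chain. The second molecule is the alkyne `C[C:6]#[C:9]C#N`. C6 and C9 are the two carbons of its carbon-carbon triple bond. C6 bears a methyl group and C9 bears a cyano group, and the triple bond of that cyano group stands outside the change.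

Which bonds form? There are two. C7-C9 forms and joins the carbon end of the nitrile imine to the alkyne carbon that bears the cyano group. N4-C6 forms and joins the nitrogen end to the alkyne carbon that bears the methyl group. Each molecule thus offers two atoms to the other, one at each end. No bond is drawn as breaking, and every atom of both molecules is found again in the product.

What becomes of the two reacting triple bonds? C7-N2 and C9-C6, each triple as drawn in its reactant, stand as bonds of a ring in the product. That product, `C[c:6]1[nH:4][n:2][cH:7][c:9]1C#N`, is a pyrazole. Going round its five-membered ring, the atoms run C6, N4, N2, C7, C9. C6 keeps the methyl group, N4 keeps its hydrogen, N2 carries no hydrogen, C7 keeps its hydrogen and C9 keeps the cyano group. The methyl and cyano groups thus sit on neighbouring ring atoms.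

Where on the path from the two molecules to this ring does the saddle point stand, and where does that place the step among its kind?

A bond's progress is the share made of its change in Wiberg bond order from end to end of the path; the energies, electronic, in the gas phase, at B3LYP-D3(BJ)/def2-SVP, count from the complex of the two partners. The step has a barrier of 12.2 kcal/mol and a reaction energy of -102.1 kcal/mol. The saddle point has C7-C9 at 2.39 Å (bond order 0.20) and N4-C6 at 2.28 Å (bond order 0.24).

The 149 steps of its class, computed alike, have a median of 15% for how far the two forming bonds have come at the saddle point, and eight of ten lie between 13% and 17%; here it is 17% on the mean: this step lies at the upper edge of that span, within a point of its end. Up to a reaction energy of -107.9 kcal/mol, their median, these steps make up the more downhill half, with saddle points at a median of 14%; the other half at 16%: 2 points apart, the more downhill half the less far along, but step by step the tie is weak (a correlation of +0.44 between reaction energy and progress; under +0.50): in this class the two halves do not part clearly; this step is of the less downhill half. Beside two other classes computed alike, from the most downhill on, each with its median reaction energy and the median of how far the bonds have come at its saddle points: this step's class, 149 steps: -107.9 kcal/mol, 15%; a four-electron ring opening of a 2H-oxete, 209 steps: -27.6 kcal/mol, 48%; a [2+2] cycloreversion of a cyclobutanone to a ketene and an alkene, 32 steps: +22.7 kcal/mol, 52%. Within 2 points of the median of this step's class: there lie eight of ten or more of its steps, and so much a next step of the class has to allow for.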